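In `CC(=O)c1ccc([C:3]#[N+:1][CH2-:9])cc1`, C3 carries a benzene ring with an acetyl group at the para position, and C9 is a methylene end with two hydrogens. In `c1coc([C:5]#[N:6])n1`, C5 carries an oxazole ring through the ring carbon that stands between the ring oxygen and the ring nitrogen, and N6 is the terminal nitrogen of the cyano group. The other side of the step is one molecule, `CC(=O)c1ccc([C:3]2=[N:1][CH2:9][N:6]=[C:5]2c2ncco2)cc1`. As drawn, from left to right, this step is a 1,3-dipolar cycloaddition of a nitrile ylide to a cyano group. The ylide has a formal positive charge on N1 and a formal negative charge on C9, and the product carries no formal charge. Two bonds are new on the product side. C3-C5 forms between the aryl-bearing carbon of the ylide and the oxazole-bearing carbon of the cyano group. C9-N6 forms between the methylene end and the cyano nitrogen. No link between two atoms is gone entirely: what is lost is multiple-bond character. C5-N6 drops to a double bond. The triple bond that joins the aryl-bearing carbon to the central nitrogen of the ylide is likewise drawn as a double bond in the product. C9 has three bonds on the reactant side and four on the product side, and N6 has one neighbour in the cyano group and two in the product. The product holds a new five-membered ring with two nitrogen atoms, and the benzene ring and the oxazole ring stand on neighbouring atoms of it. Both reaction energies are taken between the separate, relaxed molecules of the two sides, the reactant side's energy being taken off the product side's; geometries, harmonic frequencies and energies are all computed at B3LYP-D3(BJ)/def2-SVP in the gas phase; in this class two molecules become one; each species counts as an ideal gas at 1 atm, 298.15 K; what is called the entropy term is minus the temperature times the change of entropy: plus where entropy is lost, minus where it is gained. The electronic reaction energy of this step, -65.8 kcal/mol, becomes -46.7 kcal/mol in free energy: the correction amounts to +19.1 kcal/mol. By itself the entropy term is +15.2 kcal/mol: of two molecules' translation and rotation only one molecule's is left in the product; zero-point energy and thermal enthalpy make up the other +3.9 kcal/mol of the correction. For the 30,148 computed steps of whatever class in which two molecules become one, the largest with 28 non-hydrogen atoms, the correction has a median of +18.1 kcal/mol, and four in five lie between +16.0 kcal/mol and +19.8 kcal/mol; so the rule by the count of molecules reads, for a step of no known class: its electronic reaction energy plus 18.1 kcal/mol, with 2.1 kcal/mol as the margin. That margin comes from the classes counted, most of them cycloadditions, and does not hold for every class: many steps that join two molecules add only about 15 kcal/mol. +18.9 kcal/mol is the median correction of 54 counted steps of this one class; four in five of them lie from +18.4 kcal/mol to +19.9 kcal/mol; the step told here stands inside that range. With the class known, add 18.9 kcal/mol to a further step's electronic reaction energy to get the one in free energy, with a margin of 1.0 kcal/mol, that range's farthest reach from its median, which covers at least four in five of the counted steps; such a margin covers the correction alone and says nothing of how accurate either reaction energy is. On this step, by the count of molecules alone, -65.8 kcal/mol plus 18.1 kcal/mol gives -47.7 kcal/mol, which lies 1.0 kcal/mol from the computed -46.7 kcal/mol: inside the count's margin of 2.1 kcal/mol. The class's rule, worked likewise: -65.8 kcal/mol plus 18.9 kcal/mol gives -46.9 kcal/mol, and that lies 0.2 kcal/mol from the computed -46.7 kcal/mol, inside the class's margin of 1.0 kcal/mol; on this step the class's rule is the closer of the two.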